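Ethoxycarbonyl member: `CCOC(=O)[C@H:8]([CH2:6][CH:3]=[CH2:2])[CH:1]=[CH2:4]>>CCOC(=O)/[CH:8]=[CH:1]\[CH2:4][CH2:2][CH:3]=[CH2:6]`

Phenoxy member: `c1ccc(O[C@@H:8]([CH2:6][CH:3]=[CH2:2])[CH:1]=[CH2:4])cc1>>c1ccc(O/[CH:8]=[CH:1]\[CH2:4][CH2:2][CH:3]=[CH2:6])cc1`

Taken from left to right as drawn, the one reaction is a Cope rearrangement and so is the other.

Same in both: on the left-hand side, six carbons make an open chain, running C2, C3, C6, C8, C1, C4, with a double bond at each end, C2-C3 and C1-C4. C8 carries one hydrogen and the varied group, and it is a stereocentre. On the right-hand side, the same six carbons make a different open chain, running C6, C3, C2, C4, C1, C8, and again each end has a double bond. Bond changes, for both members: C2-C4 forms and C6-C8 breaks. C3-C6 rises to a double bond, and so does C8-C1. C2-C3 drops to a single bond, and so does C1-C4. C8 is no longer a stereocentre on the right-hand side.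

Now the one group that differs. The ethoxycarbonyl member has an ester group, joined to C8 through its carbonyl carbon. The phenoxy member has a phenyl ring, joined to C8 through an oxygen. On both sides the group sits directly on C8, an atom whose bonds change: on the left it is on an end of C6-C8, and on the right on an end of C8-C1. C8 is no end of C2-C4; on the right-hand side C1 stands between C8 and C4.

The four numbers rest on the structures optimised at B3LYP-D3(BJ)/def2-SVP; a reaction energy is, for both members, the difference between the reactant and the product, each at its lowest located minimum, left-hand side subtracted from right-hand side; lower means more negative or less positive, and a lower member is named only where the two differ by more than 1.0 kcal/mol; neither the kind of energy nor the medium changes: each number is an electronic reaction energy in the gas phase.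

The ethoxycarbonyl member's reaction energy at M06-2X/def2-TZVP amounts to -1.4 kcal/mol, the phenoxy member's to -2.6 kcal/mol: the phenoxy member is lower in reaction energy by 1.2 kcal/mol.

At ωB97M-V/def2-TZVP the ethoxycarbonyl member shows a reaction energy of -1.2 kcal/mol, the phenoxy member one of -2.2 kcal/mol; the two differ by 1.0 kcal/mol: too close to call.

The phenoxy member's reaction energy less the ethoxycarbonyl member's equals the energy of an exchange on paper, in which the phenoxy member's reaction runs forwards and the ethoxycarbonyl member's backwards.

The ethoxycarbonyl member's reaction energy shifts by +0.2 kcal/mol between M06-2X/def2-TZVP and ωB97M-V/def2-TZVP; the phenoxy member's shifts by +0.4 kcal/mol; the difference reads -1.2 kcal/mol at M06-2X/def2-TZVP and -1.0 kcal/mol at ωB97M-V/def2-TZVP and so changes by 0.2 kcal/mol.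

For 247 pairs from 191 reactions of the class, the median sizes are 0.4 kcal/mol for the shift of a reaction energy and 0.4 kcal/mol for the change of a difference; in eight pairs out of ten the change stays at 0.7 kcal/mol or less; a lower member is named at M06-2X/def2-TZVP in 178 pairs; at ωB97M-V/def2-TZVP that member stays lower in 159, gives way in none, and the call is too close in 19; this pair was itself counted.

Given a further pair from this class, carry the difference at M06-2X/def2-TZVP over unchanged; eight times out of ten the difference at ωB97M-V/def2-TZVP lies within 0.7 kcal/mol of that; the ranking is kept in 159 of 178 ranked pairs; here the difference is no steadier than a single reaction energy, whose median shift is 0.4 kcal/mol against 0.4 kcal/mol; the 0.7 kcal/mol reflects how the differences scatter, not how accurate either level is.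

Carried over unchanged, this pair's difference would be off by 0.2 kcal/mol, within the 0.7 kcal/mol allowed; and a ranking is possible at M06-2X/def2-TZVP (the phenoxy member lower) but not at ωB97M-V/def2-TZVP.

How often such an estimate holds was counted on some computed cases of the class; for further cases it may hold less often.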